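To the forecaster, the first thought on seeing `C[N:1]([NH:5]O)[CH:4](C)[CH3:7]` was that nothing should make this step easy. The structures themselves say what has to change. In the reactant, C4 carries the methyl carbon C7 and is bonded to N1, N1 is bonded to N5, and N5 carries H5 and a hydroxyl group. On the product side stand two molecules, `C/[N+:1](=[N:5]/O)[CH-:4]C` and methane, `[CH4:7]`. Between these pictures C4-C7 breaks, N5-H5 breaks and C7-H5 forms. The product that keeps the nitrogen atoms is drawn with a formal positive charge on N1, a double bond from N1 to N5 and a formal negative charge on C4. The reacting atoms N1, N5, H5, C7 and C4 form a ring of five at the saddle point.

The forecaster mistook C4-C7 for a carbon-carbon single bond with no activating neighbour, though the lone pair on N1 can assist its cleavage, and reasoned that breaking such a bond should be costly in itself. It thought that the negative charge left on C4 would find only weak support from the adjacent positive nitrogen, and that the methyl group remaining on C4 would make matters worse. The hydroxyl group on N5 was thought to acidify H5 somewhat, which should help the hydrogen transfer. The forecaster argued that a charge-separated product without any surrounding medium to support it should lie high above the reactant. From this it expected a barrier near the cost of a carbon-carbon bond, which it thought would be offset in part by the new bond to hydrogen and the new nitrogen-nitrogen double bond. The forecaster concluded that a step so costly in energy should have a late transition state. It therefore expected the carbon-carbon bond to be stretched beyond a normal single bond, and it expected the bond from nitrogen to hydrogen to be clearly stretched as well.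

The geometry comes before the energies. At the saddle point the calculation gives lengths of 1.46 Å for C7-H5 and 2.48 Å for C4-C7 and 1.26 Å for N5-H5 at the transition state. For what follows, bond orders are Wiberg bond orders in the IAO basis and charges are IAO charges, at B3LYP-D3(BJ)/def2-SVP on the data set's geometries. The calculation assigns a bond order of 0.35 for C4-C7 at the transition state, a bond order of 0.50 for N5-H5 and a bond order of 0.44 for C7-H5. On how far each of the breaking bonds has come: C4-C7 stands at 65% of its change in bond order, and N5-H5 stands at 44% of its change in bond order. For the forming bond, C7-H5 stands at 45% of its change in bond order. On the two breaking bonds set side by side: at the transition state, C4-C7 is further along than N5-H5. Over the whole set, the three forming and breaking bonds have made 51% of their change in bond order on average at the transition state, and the calculation gives a synchronicity of 0.86 at the transition state. The bond between C4 and N1, drawn single on both sides, receives a bond order of 1.37 for C4-N1 at the transition state. The charges the calculation gives are -0.62 e on C7 and 0.01 e on C4.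

The question of height needs a convention: energies are given in electronic energy at B3LYP-D3/TZVP in the gas phase, unless something else is named, and a barrier is counted from the reactant as the data set optimised it on its own. The energies are the RGD1 data set's own, at B3LYP-D3/TZVP; the set assigned the saddle point to this reaction with a trained classifier and reports no path followed from it at a DFT level; bond orders and charges are ours, at B3LYP-D3(BJ)/def2-SVP on the data set's geometries. What is shown, then, is a saddle point with the reactant and the products set beside it. The calculation gives a barrier of 72.5 kcal/mol in electronic energy at B3LYP-D3/TZVP in the gas phase (above the reactant as the data set optimised it on its own). For the balance between the two sides it gives a reaction energy of 27.9 kcal/mol in electronic energy at B3LYP-D3/TZVP in the gas phase (between the molecules of the two sides, each as the data set optimised it on its own). For the back reaction, methane adding to the charge-separated product, it gives a reverse barrier of 44.6 kcal/mol in electronic energy at B3LYP-D3/TZVP in the gas phase (above the separate products, each as the data set optimised it on its own).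

The guesses can now be taken one at a time. On the height: the blind forecast of 85.0 kcal/mol for the barrier in electronic energy at B3LYP-D3/TZVP in the gas phase (above the reactant as the data set optimised it on its own) came out 12.5 kcal/mol too high. On the character of the saddle point: the blind forecast that the transition state would be late does not hold: the saddle point is central. On the carbon-carbon distance: the blind forecast of 2.20 Å for C4-C7 at the transition state came out 0.28 Å too short. On the distance from nitrogen to hydrogen: the forecast of 1.40 Å for N5-H5 came out 0.14 Å too long, which counts as a hit.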